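`C/[N:6]=[C:3](\C(F)(F)F)[O:7][c:4]1ccc(Cl)cc1>>C[N:6]([C:3](C(F)(F)F)=[O:7])[c:4]1ccc(Cl)cc1`

`C/[N:6]=[C:3](\C(F)(F)F)[O:7][c:4]1ccc([N+](=O)[O-])cc1>>C[N:6]([C:3](C(F)(F)F)=[O:7])[c:4]1ccc([N+](=O)[O-])cc1`

The pair shown is made of two reactions of a single class: from left to right as drawn, a Chapman rearrangement each time.

Common to both members: the four atoms C3, N6, O7 and C4, and every bond change among them. Left of each arrow stands an imidate. C3 carries a trifluoromethyl group, a double bond to N6 and a single bond to O7; N6 carries a methyl group; O7 links C3 to C4, a carbon of a benzene ring. Right of each arrow stands a tertiary amide. N6 now carries three groups: the methyl group, C3 and the ring, and O7 is the carbonyl oxygen on C3.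

Now the bond changes, written once for both members. C4-N6 is a new bond, absent on the left. C4-O7 is lost. C3-N6 drops to a single bond. O7-C3 rises to a double bond.

The one group that differs: the chloro member has a chlorine atom on the ring, the nitro member a nitro group. In both members it stands on the ring carbon opposite C4, para to it. On the left that puts it para to the carbon bearing O7; on the right, para to the carbon bearing N6. Its ring carbon is not an atom whose bonds change, and it is not next to one: two ring carbons separate it from C4 in either direction round the ring.

Structures are not part of the comparison: reactants and products are those optimised at B3LYP-D3(BJ)/def2-SVP for both levels; a difference of 1.0 kcal/mol or less is too close to call; above that, the lower reaction energy is the more negative or less positive one; for both members the reaction energy is taken between the reactant and the product, each at its lowest located minimum, right-hand side less left-hand side; the reaction energies compared are electronic ones, for the gas phase.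

For the reaction energy at M06-2X/def2-TZVP the calculation returns -19.6 kcal/mol for the chloro member and -18.0 kcal/mol for the nitro member: a difference of 1.6 kcal/mol, and the chloro member lies lower.

At ωB97M-V/def2-TZVP, -21.4 kcal/mol is computed as the reaction energy of the chloro member, -19.8 kcal/mol as that of the nitro member; the chloro member's reaction energy is the lower of the two, by 1.6 kcal/mol.

The difference, the nitro member's reaction energy less the chloro member's, is itself a reaction energy: that of a formal exchange, the nitro member's reaction run forwards and the chloro member's run backwards.

The shifts from M06-2X/def2-TZVP to ωB97M-V/def2-TZVP are -1.8 kcal/mol (the chloro member) and -1.8 kcal/mol (the nitro member): the difference stays at +1.6 kcal/mol, the same to the tenth.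

The count for this class covers 178 pairs built from 132 reactions: a pair's difference changes by a median of 0.1 kcal/mol, against 1.2 kcal/mol for a reaction energy alone, both as sizes; in eight pairs out of ten the change is 0.4 kcal/mol or less; 67 pairs can be ranked at M06-2X/def2-TZVP, and at ωB97M-V/def2-TZVP the ranking is unchanged in 57, reversed in none and lost, as too close, in 10; that count includes this pair.

For a pair of the class that was not counted, the difference at M06-2X/def2-TZVP serves as the estimate at ωB97M-V/def2-TZVP, to within 0.4 kcal/mol eight times out of ten; the ranking is kept in 57 of 67 ranked pairs; one reaction energy alone shifts by 1.2 kcal/mol in the median, at least double the 0.1 kcal/mol of a difference; what is measured is the change of level, not the error of either level.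

The rule holds exactly here: the difference is the same to the tenth at both settings; the ranking is the same both times: the chloro member lies lower at M06-2X/def2-TZVP and at ωB97M-V/def2-TZVP.

How often such an estimate holds was counted on some computed cases of the class; for further cases it may hold less often.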